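`O=[C:3]=[CH:7]/[CH:1]=[CH:9]\[CH:6]=[CH:5]/C(F)(F)F`

The question: what does the group on C5 do to the ring closure between C3 and C5 when an ethoxycarbonyl group stands there in place of a trifluoromethyl group? The trifluoromethyl member is drawn as `O=[C:3]=[CH:7]/[CH:1]=[CH:9]\[CH:6]=[CH:5]/C(F)(F)F>>O=[C:3]1[CH:7]=[CH:1][CH:9]=[CH:6][C@@H:5]1C(F)(F)F`, the ethoxycarbonyl member as `CCOC(=O)/[CH:5]=[CH:6]\[CH:9]=[CH:1]/[CH:7]=[C:3]=O>>CCOC(=O)[C@H:5]1[CH:6]=[CH:9][CH:1]=[CH:7][C:3]1=O`. In both, one end of the chain is C3, double-bonded to oxygen, and the other end is C5, which carries the varied group. The varied group sits directly on an atom that gains a bond, and the rest of the two chains is alike. C3-C5 forms. C7-C1 and C9-C6 each rise to a double bond, and C3-C7, C1-C9 and C6-C5 each drop to a single bond. The product `O=C1C=CC=C[C@@H]1C(F)(F)F` holds a six-membered ring.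

What does the exchange do to the barrier, what happens at each transition state, and where does each member end? Energies are given in electronic energy at ωB97M-V/def2-TZVP//B3LYP-D3(BJ)/def2-SVP in the gas phase, unless something else is named, and a barrier is counted from the minimum at the reactant end of the path. In the calculation, from the ethoxycarbonyl member to the trifluoromethyl member the barrier in electronic energy above the minimum at the reactant end of the path at ωB97M-V/def2-TZVP//B3LYP-D3(BJ)/def2-SVP in the gas phase goes up by 4.3 kcal/mol, from 12.5 kcal/mol to 16.8 kcal/mol.

Now the transition states themselves. The ethoxycarbonyl member's is s-cis, with the oxygen of the non-reacting carbonyl group on the same side of its bond to C5 as the double bond C6-C5. The bond to ask about is C3-C5, the one closing onto the carbon that bears the varied group. The bond orders are of Wiberg's kind, in the IAO basis, at B3LYP-D3(BJ)/def2-SVP. How far has it come? The share of its change in bond order that C3-C5 has made at the transition state of the ethoxycarbonyl member, 25%, and that at the transition state of the trifluoromethyl member, 27%, are about the same. Placed on the path, the transition state is early in both members.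

And where does each step end? The reaction energy in electronic energy between the minima at the two ends of the path at ωB97M-V/def2-TZVP//B3LYP-D3(BJ)/def2-SVP in the gas phase for the ethoxycarbonyl member, -26.4 kcal/mol, is higher than that for the trifluoromethyl member, -28.4 kcal/mol.

The optimised structures carry energies of their own, and they show a 10.5 kcal/mol barrier in electronic energy above the minimum at the reactant end of the path at B3LYP-D3(BJ)/def2-SVP in the gas phase for the ethoxycarbonyl member. Beside it stands a 12.4 kcal/mol barrier in electronic energy above the minimum at the reactant end of the path at B3LYP-D3(BJ)/def2-SVP in the gas phase for the trifluoromethyl member.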